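Which bonds change in the step `CC(=O)[N-:5][N+:3](C)=[CH2:4].C[C:2]#[C:6]CO>>CC(=O)[N:5]1[N:3](C)[CH2:4][C:6](CO)=[C:2]1C`, and how high is its barrier?

In `[CH2:4]=[N+:3](C)[N-:5]C(C)=O`, C4 is a methylene end doubly bonded to N3. N3 carries a methyl group and a formal positive charge, and its other neighbour is N5. N5 carries the formal negative charge and an acetyl group, so a carbonyl carbon stands directly next to it. The chain C4, N3, N5 is three atoms long, and its two ends are C4 and N5. The alkyne `C[C:2]#[C:6]CO` has a triple bond between C2 and C6. C2 carries a methyl group and C6 carries a hydroxymethyl group, so the two ends of the triple bond differ and two orientations of addition can be drawn.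

The product `CC(=O)[N:5]1[N:3](C)[CH2:4][C:6](CO)=[C:2]1C` settles the orientation: C4 is attached to C6, the carbon with the hydroxymethyl group, and N5 is attached to C2, the carbon with the methyl group. Two bonds form, C4-C6 and N5-C2. C4-N3 drops to a single bond, and C6-C2 drops from a triple to a double bond. The bond between the two nitrogens stays in place, and so do the acetyl, methyl and hydroxymethyl groups.

Three atoms of the one reactant and two of the other make up a five-membered ring. Going round it from N5, one meets N3 with its methyl group, the methylene carbon C4, C6 with its hydroxymethyl group and C2 with its methyl group, and N5 keeps its acetyl group. The one double bond of the ring lies between C6 and C2. The formal charges on N3 and N5 are gone, and the product is drawn neutral. That settles the bonds; the barrier remains.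

Energies are electronic, at B3LYP-D3(BJ)/def2-SVP; the barrier is counted from the complex of the two partners; each number in a solvent rests on single points at the gas-phase geometries and is set against the gas phase; 0.5 kcal/mol or less counts as about the same. The calculation finds a barrier of 22.8 kcal/mol in the gas phase. In the conductor-like model acetonitrile lowers the barrier by 2.1 kcal/mol and toluene lowers it by 1.2 kcal/mol. In SMD acetonitrile lowers the barrier by 1.5 kcal/mol and toluene lowers it by 0.8 kcal/mol. The two continuum models part most for acetonitrile: SMD gives a barrier 0.6 kcal/mol higher than the conductor-like model. Charges are IAO charges. The labelled atoms are C2 and C6 of the triple bond, the two nitrogens N3 and N5, and the methylene carbon C4, and at them C4-C6 and N5-C2 form, C4-N3 drops to a single bond and C6-C2 drops to a double bond. Signs aside, the labelled atoms bear 0.14 e less charge at the transition state than at the reactant end of the path. Of every 100 of the 7,221 steps computed alike whose labelled atoms bear over 0.10 e less charge, signs aside, at the transition state, acetonitrile in the conductor-like model lowers the barrier in 31, leaves it about the same in 37 and raises it in 32: this step is one of the 31 with the lower barrier; in SMD acetonitrile lowers this step's barrier.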